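What can be read off the drawing before any number is asked for? The reactant `CCC[C:2]([N:5](C)[CH2:9][CH:6]=[CH2:7])=[CH2:8]` has a nitrogen, N5, that bears a methyl group, an allyl group and a vinyl carbon. The allyl group runs from C9 through C6 to the terminal methylene C7. The vinyl carbon C2 carries a propyl chain and the terminal methylene C8. In the product `CCC/[C:2](=[N:5]/C)[CH2:8][CH2:7][CH:6]=[CH2:9]` the methyl group still sits on N5 and the propyl chain still sits on C2. C8-C7 forms and N5-C9 breaks. C2-N5 rises to a double bond, and so does C9-C6. C8-C2 drops to a single bond, and so does C6-C7. The reacting atoms form a ring of six atoms at the transition state, and its shape is a chair.

What would one say from the structures alone? The forecaster reasoned that the nitrogen should make this rearrangement easier than its all-carbon counterpart, so it expected a barrier below that of the hydrocarbon case. The forecaster judged the reaction to be exothermic, and it expected the transition state to lie early for that reason. The forecaster thought that the lone pair on nitrogen would push electron density toward C8, so that C8-C7 should change before N5-C9. It expected the coupled bond changes to run in one stage through one transition state.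

Before anything can be weighed, the conventions have to be known: what follows is electronic energy at B3LYP-D3(BJ)/def2-SVP in the gas phase wherever nothing else is named, with each barrier counted from the minimum at the reactant end of the path. On the second measure used below, bond orders are Wiberg bond orders in the IAO basis.

Where do the two ends of the ring stand on the reactant side of the path, and what has been paid there? The calculation finds that at 23% of the stretch of the path in which the bonds change the electronic energy at B3LYP-D3(BJ)/def2-SVP in the gas phase is 24.2 kcal/mol above the minimum at the reactant end of the path, with C8-C7 at 2.43 Å (bond order 0.14), N5-C9 at 1.67 Å (0.82).

What is the top of the climb? The path itself has a barrier in electronic energy above the minimum at the reactant end of the path at B3LYP-D3(BJ)/def2-SVP in the gas phase that comes to 34.7 kcal/mol. A single-point energy on the same geometry yields a barrier in electronic energy above the minimum at the reactant end of the path at ωB97M-V/def2-TZVP//B3LYP-D3(BJ)/def2-SVP in the gas phase that comes to 38.8 kcal/mol. On the height, then, the blind forecast of 26.0 kcal/mol for the barrier in electronic energy above the minimum at the reactant end of the path at B3LYP-D3(BJ)/def2-SVP in the gas phase was 8.7 kcal/mol too low.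

Where on the path does that top lie? The transition state comes at 49% of the stretch of the path in which the bonds change. Concerning its position, the blind forecast that the transition state would be early does not hold: judged by how far the bond changes have come, the transition state is central.

Which of the two sigma bonds changes ahead of the other? What has to be known is where each reaches its midpoint. For the carbon-carbon bond, C8-C7 is half changed at 55% of the stretch of the path in which the bonds change. For the carbon-nitrogen bond, N5-C9 is half changed at 48% of that stretch. The blind forecast that C8-C7 would change before N5-C9 along the path has the numbers leaning against it: they put N5-C9 ahead, though not by enough on every measure for a firm call.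

What do the same two bonds look like on the product side of the top? In the computed path, at 75% of the stretch of the path in which the bonds change the electronic energy at B3LYP-D3(BJ)/def2-SVP in the gas phase is 24.8 kcal/mol above the minimum at the reactant end of the path, with C8-C7 at 1.90 Å (bond order 0.76), N5-C9 at 2.26 Å (0.16).

One question is left: does the path hold any further stage? As to its shape, the blind forecast that the path would run in one stage holds: the path has a single stage.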